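Question: in the step `CS[C:5](=[S:1])[O:4][c:3]1ccc(-c2c(F)c(F)c(F)c(F)c2F)cc1>>CS[C:5]([S:1][c:3]1ccc(-c2c(F)c(F)c(F)c(F)c2F)cc1)=[O:4]`, which bonds have to be made and broken, and what stands at the reacting atoms on each side?

As drawn, from left to right, this step is a 1,3 shift of an aryl group from oxygen to sulfur in O-aryl thiono compounds.

C3-S1 has to be made and C3-O4 has to be broken. O4-C5 rises to a double bond, and C5-S1 drops to a single bond. The reactant is a dithiocarbonate in which C5 carries a methylsulfanyl group, a double bond to S1 and a single bond to O4, and O4 is joined to the aryl group at C3. The atoms of its reacting chain run C3, O4, C5, S1, with S1 at the end as the thiocarbonyl sulfur, bonded to C5 alone. The product is an isomer of the reactant, a dithiocarbonate in which C5 carries the methylsulfanyl group, a double bond to O4 and a single bond to S1, and S1 is joined to the aryl group at C3. Its chain runs O4, C5, S1, C3, with O4 at the end as the carbonyl oxygen, bonded to C5 alone. C3 is a carbon of a benzene ring and bears no hydrogen; each of its two ring neighbours bears one. The ring carbon para to C3 carries a pentafluorophenyl group, a second benzene ring with fluorine on each of its five free carbons, attached by a carbon-carbon single bond. The sulfur of the methylsulfanyl group is a second sulfur atom, distinct from S1.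

By reaction energy is meant the difference between the reactant and the product, each at its lowest located minimum; the comparison is of electronic energies in the gas phase; both levels are run on one set of geometries, from B3LYP-D3(BJ)/def2-SVP. At B3LYP-D3(BJ)/def2-SVP this step's reaction energy is -13.4 kcal/mol; at ωB97M-V/def2-TZVP it is -14.8 kcal/mol: the reaction energy shifts by -1.4 kcal/mol. Within the class, over 253 counted steps, the shift has its median at -1.4 kcal/mol; -1.9 kcal/mol to -1.0 kcal/mol holds eight of ten; among those counted, this step lies inside that span. For a further step of this class, the reaction energy at ωB97M-V/def2-TZVP is estimated as the one at B3LYP-D3(BJ)/def2-SVP less 1.4 kcal/mol, allowing 0.5 kcal/mol, as far as that span reaches from the median; what the margin covers is the shift's spread among the counted steps, not the error of either level. Worked on this step, -13.4 kcal/mol less 1.4 kcal/mol makes -14.8 kcal/mol: the value at ωB97M-V/def2-TZVP, to the tenth; if the 1.4 kcal/mol is left out, the gap comes to 1.4 kcal/mol.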